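What exactly changes in this furan and this nitroso compound when they join?

Start with the groups that the drawing places at the reacting atoms: `CS[c:2]1o[cH:7][cH:4][cH:5]1.C[N:9]=[O:1]>>CS[C@:2]12O[C@H:7]([CH:4]=[CH:5]1)[N:9](C)[O:1]2`. The step drawn here, read from left to right, is a hetero-Diels-Alder reaction of a diene with a heterodienophile.

On the left stands a furan, a five-membered ring closed by one oxygen atom. C2, next to that ring oxygen, carries a methylthio group through its sulfur atom and has no hydrogen. C7, the other carbon bonded to the ring oxygen, carries a hydrogen atom, as do C4 and C5, the two ring carbons between them. The partner is nitrosomethane, in which N9 carries a methyl group and a double bond to O1.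

On the right stands one bicyclic molecule. Two new bonds join the partners: C7-N9 forms, and C2-O1 forms. No bond is lost outright. C7-C4 drops to a single bond, C5-C2 drops to a single bond, C4-C5 rises to a double bond, and N9-O1 drops to a single bond. In the product, C2 bears the methylthio group, the ring oxygen, C5 and O1. C7 bears its hydrogen, the ring oxygen, C4 and N9. N9 and O1 span C7 and C2 as a two-atom bridge, and a six-membered ring of C2, C5, C4, C7, N9 and O1 closes.

The energies are electronic, in the gas phase; both levels are run on one set of geometries, from B3LYP-D3(BJ)/def2-SVP; reaction energies are differences between the separate, relaxed molecules of the two sides. This step's reaction energy is 3.4 kcal/mol at B3LYP/def2-SVP and -3.0 kcal/mol at B3LYP-D3(BJ)/def2-SVP, a shift of -6.4 kcal/mol; so the reaction energy changes sign with the level. Over 648 counted steps of this class, the median shift is -6.7 kcal/mol, with eight of ten between -8.3 kcal/mol and -5.1 kcal/mol; this step is among those counted and lies inside that span. For a further step in this class, the class's rule gives that step's reaction energy at B3LYP-D3(BJ)/def2-SVP as the one at B3LYP/def2-SVP less 6.7 kcal/mol, give or take 1.6 kcal/mol (how far that span reaches from its median); it is the shift's spread that the margin measures: how near either level comes to the true value is another matter. Worked on this step, 3.4 kcal/mol less 6.7 kcal/mol makes -3.3 kcal/mol, against -3.0 kcal/mol at B3LYP-D3(BJ)/def2-SVP; the two values lie 0.3 kcal/mol apart, inside the margin.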